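Seeing `C[C:2](=[O:8])/[CH:3]=[C:5](/c1ccco1)[CH3:7]>>C/[C:2]([OH:8])=[CH:3]/[C:5](c1ccco1)=[CH2:7]`, the forecaster thought of a cyclic path for H7, running through C7, C5, C3, C2 and O8.

As drawn, from left to right, this step is a [1,5] sigmatropic shift of hydrogen from a methyl group, cis to the carbonyl group, to the oxygen of an enone or enal, giving a dienol.

Reading the drawing for myself: in the enone `C[C:2](=[O:8])/[CH:3]=[C:5](\[CH3:7])c1ccco1`, C2 carries O8 and a methyl group of its own. C3 links C2 to C5, and C5 carries the furan ring and the methyl carbon C7. In the dienol `[CH2:7]=[C:5](/[CH:3]=[C:2](/C)[OH:8])c1ccco1`, C2 keeps O8 as a hydroxyl oxygen, C7 has become a methylene end, and the furan ring stays on C5. H7-O8 forms and H7-C7 breaks. C7-C5 rises to a double bond, and so does C3-C2. C5-C3 drops to a single bond, and so does C2-O8.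

Now the forecast, which came from the structures alone. The forecaster reasoned that the methyl group on C5 should lie on the same side as C2. It thought the closure should then ask for the freezing of the acetyl group's rotation and not much else. The forecaster argued that the shift should still have a price, since the carbon-hydrogen bond of a methyl group would have to stretch while O8 would still be some distance away. It expected the furan ring on C5 to help modestly by spreading the developing character over C5 and C3. The forecaster expected the dienol to lie uphill of the ketone. That should push the transition state toward the product. The forecaster pictured H7 roughly midway between C7 and O8 all the same. The forecaster guessed a barrier and a length for each of H7-C7 and H7-O8. The forecaster concluded that the transition state should be central.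

On to the calculation. The level is ωB97M-V/def2-TZVP//B3LYP-D3(BJ)/def2-SVP in the gas phase, the energies are given in free energy (low modes after Grimme, 1 atm) and a barrier is counted from the reactant at its lowest located minimum, unless something else is named.

How high is the climb from the enone? The calculation puts it at a barrier of 28.1 kcal/mol above the reactant at its lowest located minimum, in free energy (low modes after Grimme, 1 atm) at ωB97M-V/def2-TZVP//B3LYP-D3(BJ)/def2-SVP in the gas phase. The blind forecast of 33.0 kcal/mol for the barrier in free energy (low modes after Grimme, 1 atm) above the reactant at its lowest located minimum at ωB97M-V/def2-TZVP//B3LYP-D3(BJ)/def2-SVP in the gas phase was 4.9 kcal/mol too high.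

The other end of the step comes with a reaction energy of 14.9 kcal/mol between the reactant and the product, each at its lowest located minimum, in free energy (low modes after Grimme, 1 atm) at ωB97M-V/def2-TZVP//B3LYP-D3(BJ)/def2-SVP in the gas phase.

Now the hydrogen in transit, starting from the carbon side. The enone has H7-C7 measuring 1.10 Å at the reactant end of the path, and the optimised saddle structure has H7-C7 measuring 1.41 Å at the transition state. The forecast of 1.38 Å for H7-C7 was 0.03 Å too short, which counts as a hit.

Over on the oxygen side, the same structure has H7-O8 measuring 1.23 Å. The forecast of 1.28 Å for H7-O8 was 0.05 Å too long, which counts as a hit. The dienol has H7-O8 measuring 0.97 Å at the product end of the path.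

Next, the electrons. The bond orders are of Wiberg's kind, in the IAO basis and the charges are IAO charges, at B3LYP-D3(BJ)/def2-SVP. H7 carries 0.16 e on H7 at the reactant end of the path and 0.27 e on H7 at the transition state. C7 has -0.39 e on C7 at the reactant end of the path and -0.47 e on C7 at the transition state. O8 has -0.43 e on O8 at the reactant end of the path and -0.44 e on O8 at the transition state.

Along the chain, the computed structure shows C7-C5 with a bond order of 1.32 and C3-C2 with a bond order of 1.38. The other two chain bonds have C5-C3 with a bond order of 1.33 and C2-O8 with a bond order of 1.39.

Around the hydrogen itself, the picture is H7-C7 with a bond order of 0.42 and H7-O8 with a bond order of 0.44. H7-C7 stands at 57% of its change in bond order, and H7-O8 stands at 53% of its change in bond order. The two forming and breaking bonds have made 55% of their change in bond order on average. At the transition state, H7-C7 and H7-O8 are about equally far along. Along the path the bonds change in one stage.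

The blind forecast that the transition state would be central holds: the transition state is central.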